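`C/[C:8](c1ccc(Br)cc1)=[S+:2]\[O-:9].FC(F)(F)[C:7]#[CH:6]>>C[C@:8]1(c2ccc(Br)cc2)[S:2][O:9][CH:6]=[C:7]1C(F)(F)F`

`C/[C:8](C1OCCO1)=[S+:2]\[O-:9].FC(F)(F)[C:7]#[CH:6]>>C[C@@:8]1(C2OCCO2)[S:2][O:9][CH:6]=[C:7]1C(F)(F)F`

The pair shown is made of two reactions of a single class: from left to right as drawn, a 1,3-dipolar cycloaddition of a sulfine (a thiocarbonyl oxide) to an alkyne each time.

The single change between the two structures lies on C8 of the sulfine: the 4-bromophenyl member carries a 4-bromophenyl group there, the 1,3-dioxolan-2-yl member a 1,3-dioxolan-2-yl group. On the left-hand side of each reaction stand two separate molecules. One is the sulfine, in which C8 bears a methyl group and the varied group and is double-bonded to S2, and S2, with a formal positive charge, is bonded to O9, with a formal negative charge. The other is the alkyne, whose C7 bears a trifluoromethyl group and whose C6 bears a hydrogen. On the right-hand side stands one molecule, an uncharged five-membered ring running C8, S2, O9, C6, C7 and back to C8. For both members the right-hand side has two bonds that the left-hand side lacks: C8-C7 and O9-C6. C8-S2 drops to a single bond, and C7-C6, triple on the left, is double on the right. No bonded pair of atoms is separated. The changed group is attached directly to C8, an atom whose bonds change, on both sides: through a carbon of the benzene ring in the 4-bromophenyl member, with the bromine on the opposite ring carbon, and through the carbon between the two oxygens in the 1,3-dioxolan-2-yl member. On the right-hand side C8 belongs to the new ring, and the group is a substituent on it.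

Reactants and products keep their gas-phase structures, and the solvent model is applied to these in a single-point calculation; both reaction energies are defined alike: the difference between the separate, relaxed molecules of the two sides, with the left-hand side subtracted; lower means further towards the negative; at 1.0 kcal/mol or less apart, two reaction energies are too close to call; the four reaction energies are electronic energies, computed at B3LYP-D3(BJ)/def2-SVP.

In the gas phase, -64.9 kcal/mol is computed as the reaction energy of the 4-bromophenyl member, -73.1 kcal/mol as that of the 1,3-dioxolan-2-yl member, so that the 1,3-dioxolan-2-yl member lies 8.2 kcal/mol lower.

For the reaction energy in a conductor-like polarizable continuum model of acetonitrile the calculation returns -61.1 kcal/mol for the 4-bromophenyl member and -68.4 kcal/mol for the 1,3-dioxolan-2-yl member: a difference of 7.3 kcal/mol, and the 1,3-dioxolan-2-yl member lies lower.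

On paper, the 1,3-dioxolan-2-yl member's reaction forwards and the 4-bromophenyl member's backwards add up to an exchange, whose energy is the 1,3-dioxolan-2-yl member's reaction energy less the 4-bromophenyl member's.

From the gas phase to the conductor-like model of acetonitrile, +3.8 kcal/mol is the shift of the 4-bromophenyl member's reaction energy and +4.7 kcal/mol that of the 1,3-dioxolan-2-yl member's; that takes the difference from -8.2 kcal/mol to -7.3 kcal/mol: a change of 0.9 kcal/mol.

Within the class (566 counted pairs from 461 reactions), the median sizes are 4.7 kcal/mol for the shift of a reaction energy and 0.5 kcal/mol for the change of a difference; in eight pairs out of ten the change stays at 1.0 kcal/mol or less; a lower member can be named in the gas phase in 435 pairs: in the conductor-like model of acetonitrile the same member is lower in 411, the other in 1, and the call is too close in 23; this pair was itself counted.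

If the pair is a new one of this class, no correction is applied: the difference in the gas phase is taken over in the conductor-like model of acetonitrile, and eight times out of ten that misses by 1.0 kcal/mol or less; the lower member stays the lower in 411 of 435 pairs that can be ranked; single reaction energies are shifted at least twice as much, 4.7 kcal/mol against 0.5 kcal/mol in the median; agreement between the two settings is counted; the accuracy of the continuum model is a separate matter.

This pair's own difference changes by 0.9 kcal/mol between the two settings, within the rule's 1.0 kcal/mol; the 1,3-dioxolan-2-yl member stays the lower member, in the gas phase and in the conductor-like model of acetonitrile.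

How often such an estimate holds was counted on some computed cases of the class; for further cases it may hold less often.

A basis as small as def2-SVP describes oxidised sulfur poorly. The gas-phase reaction energies are better taken from ωB97M-V/def2-TZVP, which on the same geometries gives -54.5 kcal/mol for the 4-bromophenyl member and -60.2 kcal/mol for the 1,3-dioxolan-2-yl member.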